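How high is the barrier when an amide spins about its carbon-nitrogen axis, and can the drawing alone give me a feel for it? Here is the first molecule, compound P: `c12ccncc1cccc2[O:6]Cc1[c:3]([c:2](ccc1Cl)Cl)[NH:4][C:1](=[O:5])[CH3:8]`. Here is the second, compound Q: `C(C(F)(F)F)([C@H](NC(=O)Cn1c(=[O:10])[c:15]([NH:11][C:12](=[O:14])C(N)=[O:9])ccc1)C(C)C)=O`. In each the step is a turn about the carbon-nitrogen bond in an N-aryl amide. The two axes look alike at first glance: a carbonyl carbon on one end, and on the other a nitrogen holding a hydrogen and a ring carbon. The origin of the energies and geometries is OrbMol v2 (a neural network potential). Now the differences. In compound P, C1 carries the methyl C8, and C3 sits in a benzene ring between C2, which holds chlorine, and a ring carbon holding a methylene that leads to O6. That oxygen links to a fused aromatic pair of rings containing nitrogen. In compound Q, C12 carries a second amide carbon where the methyl stood, with O9 on it, and C15 sits in a pyridone ring next to the carbon holding O10. The ring nitrogen there starts a long chain ending in a trifluoromethyl ketone, well away from the axis. H11 therefore has two oxygens within reach, O9 along one arm and O10 along the other, while H4 has O6. Barriers start from the first minimum, in gas-phase electronic energy. The calculation yields a barrier of 14.8 kcal/mol for compound P and a 19.9 kcal/mol barrier for compound Q. One starting conformer of each molecule was followed. Take compound P first, reading the ends before the middle. C3 and H4 of compound P trade places: C3 is on the side of O5 in the form it leaves, H4 in the form it reaches. The end minus the start of compound P is 0.7 kcal/mol, too little to call one the lower. Now the axis itself. In the form it leaves C1-N4 of compound P is 1.38 Å, at the saddle point 1.45 Å, in the form it reaches 1.38 Å. In the form it leaves the torsion O5-C1-N4-H4 of compound P is about 165°, at the saddle point 114°, in the form it reaches about 5°, and the dihedral angle O5-C1-N4-C3 of compound P reads -103° at the saddle point, against about 5° in the form it leaves and about 170° in the form it reaches. At the transition state both groups on N4 of compound P lean away from O5, one on each face of the carbonyl plane. The sum of the three bond angles at N4 of compound P is 357° in the form it leaves, about 350° at the transition state and 358° in the form it reaches. C1-O5 of compound P moves from 1.21 Å through 1.19 Å at the transition state to 1.21 Å. The contact H4···O6 of compound P reads 1.9 Å in the transition state, against 2.1 Å in the form it leaves and 3.1 Å in the form it reaches. The group joined through N4-C3 of compound P turns as well: the departure from flat about N4-C3 of compound P moves from about 65° through about 15° in the transition structure to about 85°. The potential was trained to match ωB97M-V/def2-TZVPD. Compound Q gets the same walk through. In the form it leaves C15 of compound Q stands on the side of O14, and in the form it reaches H11 does. The end of compound Q lies 7.0 kcal/mol above the start. C12-N11 of compound Q moves from 1.35 Å through 1.42 Å in the transition state to 1.36 Å. The group joined through C15-N11 of compound Q turns as well. A single saddle point was computed for each molecule, and more may exist. Then I check both oxygens in turn. The contact H11···O9 of compound Q moves from 2.2 Å through 2.8 Å at the transition state to 3.8 Å, and the distance H11···O10 of compound Q reads 2.1 Å at the saddle, against 2.2 Å in the form it leaves and 3.5 Å in the form it reaches. Compound Q has the higher barrier, 5.1 kcal/mol above that of compound P. Looking back at the drawings, the carbonyl carbons carry different groups and the nitrogens carry different rings. These are different molecules, so a gap in barrier need not come from the axis alone.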